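In the pyrone `O=c1o[cH:4][cH:6][cH:9][c:1]1F`, C1 carries the fluorine and stands next to the lactone carbonyl, while C4 is bonded to the ring oxygen. The alkyne `c1ccc([C:3]#[CH:2])nc1` has a 2-pyridyl group on C3 and a hydrogen on C2. The alkyne `C[Si](C)(C)[C:3]#[CH:2]` has a trimethylsilyl group on C3 and likewise a hydrogen on C2. For the 2-pyridyl member the reaction as drawn is `O=c1o[cH:4][cH:6][cH:9][c:1]1F.c1ccc([C:3]#[CH:2])nc1>>O=C1O[C@H:4]2[CH:6]=[CH:9][C@:1]1(F)[CH:2]=[C:3]2c1ccccn1`. Two bonds form in it, C1-C2 and C4-C3, and a bridged lactone results. In the drawn product C9-C6 rises to a double bond, and a double bond remains between C2 and C3. The group that varies sits on C3, an atom of the new C4-C3 bond. The pyrone is common to both members.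

From these structures the forecaster reasoned that the conjugating 2-pyridyl group would lower the empty orbital of the alkyne and improve its match with the diene. It reasoned that this group should also spread the charge building at C3. The forecaster judged that the trimethylsilyl group would do neither of these things, and that its size would hinder the approach of C3 to C4. The forecaster concluded that the 2-pyridyl member would have the lower barrier, and it judged how large the gap would be.

Energies are given in electronic energy at ωB97M-V/def2-TZVP//B3LYP-D3(BJ)/def2-SVP in the gas phase, unless something else is named, and a barrier is counted from the separated molecules. The blind forecast that the 2-pyridyl member would have the lower barrier holds: the barrier in electronic energy above the separated molecules at ωB97M-V/def2-TZVP//B3LYP-D3(BJ)/def2-SVP in the gas phase for the trimethylsilyl member, 19.5 kcal/mol, is higher than that for the 2-pyridyl member, 18.3 kcal/mol. In the calculation, the barrier in electronic energy above the separated molecules at ωB97M-V/def2-TZVP//B3LYP-D3(BJ)/def2-SVP in the gas phase of the 2-pyridyl member lies 1.2 kcal/mol below that of the trimethylsilyl member. On the size of that difference, the blind forecast of 3.0 kcal/mol for the gap by which the 2-pyridyl member would lie below the other, both barriers taken in electronic energy above the separated molecules at ωB97M-V/def2-TZVP//B3LYP-D3(BJ)/def2-SVP in the gas phase, came out 1.8 kcal/mol too large, which counts as a hit.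

The two transition states are the next thing to examine. By bond order is meant the Wiberg bond order in the IAO basis, by charge the IAO charge, at B3LYP-D3(BJ)/def2-SVP. At the carbon that bears the varied group, C4-C3 at the transition state of the trimethylsilyl member, 2.25 Å, is longer than that bond at the transition state of the 2-pyridyl member, 2.20 Å. For the other new bond, C1-C2 at the transition state of the trimethylsilyl member, 2.15 Å, is shorter than that bond at the transition state of the 2-pyridyl member, 2.24 Å. Within the trimethylsilyl member, C1-C2 at the transition state of the trimethylsilyl member, 2.15 Å, is shorter than C4-C3, 2.25 Å. Within the 2-pyridyl member, C1-C2 at the transition state of the 2-pyridyl member, 2.24 Å, is longer than C4-C3, 2.20 Å, and C4-C3 and C1-C2 are about equally far along at the transition state of the 2-pyridyl member. Along the path as a whole, the transition state is early in both members.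

The charges come next. On the atom that carries the change, the charge on C3 at the transition state of the trimethylsilyl member, -0.32 e, is more negative than that at the transition state of the 2-pyridyl member, -0.05 e. The two members are about the same in the charge on C1, the charge on C4 and the charge on C2, all at the transition state.

Where the step ends is a separate matter, and here the reaction energy in electronic energy between the separate, relaxed molecules of the two sides at ωB97M-V/def2-TZVP//B3LYP-D3(BJ)/def2-SVP in the gas phase for the trimethylsilyl member, -34.5 kcal/mol, is higher than that for the 2-pyridyl member, -44.4 kcal/mol. For comparison, the barrier in electronic energy above the separated molecules at B3LYP-D3(BJ)/def2-SVP in the gas phase for the trimethylsilyl member, 14.9 kcal/mol, is higher than that for the 2-pyridyl member, 13.5 kcal/mol.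

Does the barrier go along with the C1-C2 distance at the transition state in this pair?

In this pair the lower barrier in electronic energy above the separated molecules at ωB97M-V/def2-TZVP//B3LYP-D3(BJ)/def2-SVP in the gas phase goes with the longer C1-C2 distance at the transition state.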